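Look at what sits on the reacting atoms before you think about anything else. In `Fc1ccccc1/[CH:3]=[S+:9]/[O-:8]`, C3 carries a hydrogen and the fluorophenyl ring, and it is double-bonded to S9. S9 bears a positive charge and carries O8, which bears a negative one. In `FC(F)(F)[C:5]#[CH:6]`, the two carbons of the triple bond differ: C5 carries the trifluoromethyl group and C6 carries a hydrogen. So the alkyne has two distinct ends.

What can this pair do? C3 and O8 are the two ends of the chain, and each must find a carbon of the alkyne. That gives you a fork with two paths. On the substituted carbon at carbon path, C3-C5 and O8-C6 form, as in `Fc1ccccc1/[CH:3]=[S+:9]/[O-:8].FC(F)(F)[C:5]#[CH:6]>>Fc1ccccc1[C@H:3]1[S:9][O:8][CH:6]=[C:5]1C(F)(F)F`. On the substituted carbon at oxygen path, C3-C6 and O8-C5 form, as in `Fc1ccccc1/[CH:3]=[S+:9]/[O-:8].FC(F)(F)[C:5]#[CH:6]>>Fc1ccccc1[C@@H:3]1[S:9][O:8][C:5](C(F)(F)F)=[CH:6]1`. On both paths the reacting atoms form a ring of five atoms at the transition state. C3-S9 drops to a single bond on both paths, and C5-C6 drops to a double bond. You can tell the products apart at a glance: in `Fc1ccccc1[C@H:3]1[S:9][O:8][CH:6]=[C:5]1C(F)(F)F` the trifluoromethyl group stands on the ring carbon next to C3, and in `Fc1ccccc1[C@H:3]1[CH:6]=[C:5](C(F)(F)F)[O:8][S:9]1` it stands on the ring carbon next to O8.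

Which way would you bet from the structures alone? The forecaster reasoned that the highest occupied orbital of the dipole would sit mainly on C3, with O8 as a weaker nucleophilic site. It reasoned that the trifluoromethyl group should pull the large lobe of the empty alkyne orbital onto the far carbon C6. The forecaster expected that the strongest orbital interaction would join C3 to C6. The forecaster argued that the trifluoromethyl group would have to come up to the aryl-bearing C3 on the substituted carbon at carbon path, and that it would stand beside the small oxygen on the other path. The forecaster expected that the substituted carbon at oxygen path would have the lower barrier, and it guessed a number for the gap.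

The level is ωB97M-V/def2-TZVP//B3LYP-D3(BJ)/def2-SVP in the gas phase and the energies are given in electronic energy, unless something else is named; a barrier is counted from the separated molecules. Now the two barriers: the blind forecast that the substituted carbon at oxygen path would have the lower barrier does not hold: the barrier in electronic energy above the separated molecules at ωB97M-V/def2-TZVP//B3LYP-D3(BJ)/def2-SVP in the gas phase on the substituted carbon at carbon path, 15.2 kcal/mol, is lower than that on the substituted carbon at oxygen path, 17.8 kcal/mol. The blind forecast of 3.0 kcal/mol for the gap by which the substituted carbon at oxygen path would lie below the other, both barriers taken in electronic energy above the separated molecules at ωB97M-V/def2-TZVP//B3LYP-D3(BJ)/def2-SVP in the gas phase, came out 5.6 kcal/mol too large.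

Where does that leave the two paths? The substituted carbon at carbon path is favoured over the substituted carbon at oxygen path, of the paths computed, and the barrier in electronic energy above the separated molecules at ωB97M-V/def2-TZVP//B3LYP-D3(BJ)/def2-SVP in the gas phase of the substituted carbon at carbon path lies 2.6 kcal/mol below that of the substituted carbon at oxygen path.

Now walk up to the saddle points and ask what sets them apart. Charges are IAO charges and bond orders are Wiberg bond orders in the IAO basis, at B3LYP-D3(BJ)/def2-SVP. How far along is each path at its top? The transition state is early in both paths. Are the two transition states alike in their bonds? The two paths are about the same in the mean share of their change in bond order that the two forming bonds have made, the charge on C3, the charge on O8 and the synchronicity, all at the transition state. Take the two forming bonds of one path next. At the transition state of the substituted carbon at carbon path, O8-C6 and C3-C5 are about equally far along.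

What about the alkyne carbons themselves? Take the atom bonding to C3 and then the atom bonding to O8: the calculation has C5 with a charge of -0.17 e at the transition state of the substituted carbon at carbon path, beside C6 with a charge of -0.06 e. With the roles of the two carbons swapped, it has C6 with a charge of -0.21 e at the transition state of the substituted carbon at oxygen path, beside C5 with a charge of -0.02 e.

Now look past the saddle points to the products. The reaction energy in electronic energy between the separate, relaxed molecules of the two sides at ωB97M-V/def2-TZVP//B3LYP-D3(BJ)/def2-SVP in the gas phase on the substituted carbon at oxygen path, -55.5 kcal/mol, is higher than that on the substituted carbon at carbon path, -58.5 kcal/mol.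

How far does the gap hang on the method? For the method behind the geometries, the barrier in electronic energy above the separated molecules at B3LYP-D3(BJ)/def2-SVP in the gas phase on the substituted carbon at oxygen path, 8.8 kcal/mol, is higher than that on the substituted carbon at carbon path, 4.9 kcal/mol.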